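Student: How high is the barrier for this ring closure, and how far have the new bonds come at the top of the climb?

Tutor: Let us start with what the forecaster could see, and what it could not. It saw the structures and the bonds that change, and it saw no number from the calculation. You can take the same position, so here is the step as drawn: `CC[C:4](/[CH:2]=[CH:1]/COC[CH:8]=[CH2:7])=[CH2:6]>>CC[C:4]1=[CH:2][C@@H:1]2COC[C@@H:8]2[CH2:7][CH2:6]1`.

The step drawn here, read from left to right, is an intramolecular Diels-Alder reaction.

Read the drawing slowly. The four carbons C6, C4, C2 and C1 make up the diene, and an ethyl group sits on C4. C7 and C8 are the two carbons of the terminal alkene. A three-atom tether of methylene, oxygen and methylene links C1 to C8. Two bonds must form, C1-C8 and C6-C7, so a six-membered ring closes through C1, C2, C4, C6, C7 and C8. The three tether atoms, C1 and C8 make up a five-membered ring. In the drawn product C2-C4 rises to a double bond, while C1-C2, C4-C6 and C8-C7 each drop to a single bond. The saddle point studied here has a cis ring fusion.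

Now follow the forecaster's thinking. The forecaster reasoned that neither partner carried an activating group. It reasoned that the barrier should be that of an unactivated cycloaddition. The intramolecular setting should lower it somewhat, and bending the tether into a five-membered ring should raise it. The two forming bonds should be unequal. The forecaster reasoned that the tether would pull C1 and C8 together and force that bond to be the more advanced. The forecaster expected the two free terminal carbons C6 and C7 to trail slightly. The ethyl group on C4 should reinforce that a little. The forecaster concluded that both bonds would still be long and the diene only partly bent. The forecaster pictured a central transition state midway between reactant and product.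

Now we can turn to the calculation, and the height of the climb comes first. Here energies are given in electronic energy at ωB97X-D/def2-TZVP//B3LYP-D3(BJ)/def2-SVP in the gas phase and a barrier is counted from the reactant at its lowest located minimum, unless something else is named. One set of structures, the saddle point and the minima on both sides as optimised at B3LYP-D3(BJ)/def2-SVP, gives a barrier in electronic energy above the reactant at its lowest located minimum in the gas phase of 20.8 kcal/mol at B3LYP-D3(BJ)/def2-SVP, 25.4 kcal/mol at B3LYP/6-31G(d), 18.7 kcal/mol at PBE0-D3(BJ)/def2-SVP, 25.5 kcal/mol at ωB97M-V/def2-TZVP and 26.4 kcal/mol at ωB97X-D/def2-TZVP. The blind forecast of 27.0 kcal/mol for the barrier in electronic energy above the reactant at its lowest located minimum at ωB97X-D/def2-TZVP//B3LYP-D3(BJ)/def2-SVP in the gas phase lies 0.6 kcal/mol over the calculated value and counts as a hit.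

The same saddle point can also be placed in a continuum medium. Going from the gas phase to the SMD (solvation model based on density) continuum model of acetonitrile at B3LYP-D3(BJ)/def2-SVP, in electronic energy, moves the barrier, counted from the reactant at its lowest located minimum, by 0.1 kcal/mol: the two values count as about the same. Beyond the top, the path ends with a -41.4 kcal/mol reaction energy at ωB97X-D/def2-TZVP//B3LYP-D3(BJ)/def2-SVP in the gas phase, in electronic energy, between the reactant and the product, each at its lowest located minimum.

What happens on the way between those two ends? The path runs in one stage. Take the new bonds one at a time. The optimised saddle point has C1-C8 measuring 2.30 Å at the transition state, against C1-C8 measuring 1.54 Å at the product end of the path. The blind forecast of 2.20 Å for C1-C8 at the transition state is 0.10 Å shorter than the calculated value and counts as a hit. For the other new bond the calculation has C6-C7 measuring 2.21 Å, against C6-C7 measuring 1.53 Å at the product end of the path. The blind forecast of 2.32 Å for C6-C7 at the transition state is 0.11 Å longer than the calculated value and counts as a hit. Set side by side, C1-C8 at the transition state, 2.30 Å, is longer than C6-C7, 2.21 Å.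

Lengths are one measure, and bond orders are another. For these numbers, the charges are IAO charges and the bond orders are of Wiberg's kind, in the IAO basis, at B3LYP-D3(BJ)/def2-SVP. Look at the new bonds again in this second measure. The saddle point shows C1-C8 with a bond order of 0.30 at the transition state and C6-C7 with a bond order of 0.39. The old skeleton carries C1-C2 with a bond order of 1.51, C2-C4 with a bond order of 1.34 and C4-C6 with a bond order of 1.47. Next to these stands C8-C7 with a bond order of 1.54.

That leaves your question of how far the new bonds have come. C1-C8 has covered 31% of the way to its product bond order. Likewise, C6-C7 has covered 38% of the way to its product bond order. The forecaster's guess that C1-C8 would be the more advanced bond does not hold: C6-C7 is ahead. On average the two forming bonds stand at 34% of their change in bond order, and the calculation gives a synchronicity of 0.90 at the transition state. The blind forecast that the transition state would be central does not hold: this is an early transition state.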